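The forecaster could see the drawn structures, the list of bonds that change, the level and the medium. It could see no number from the calculation: no energy, no length, no bond order. The step drawn here, read from left to right, is an allylboration of an aldehyde. Partner A is `[CH2:1]=[CH:3][CH2:4][B:2](OC)OC`, which bears C1, B2, C3 and C4, and partner B is `[O:9]=[CH:6]C(F)F`, which bears C6 and O9.

Reading the drawing, in partner A boron is bonded to C4 and to two methoxy groups. C4 is joined to C3, and C3 carries the double bond to the terminal carbon C1. In partner B, C6 carries the carbonyl oxygen O9 and the difluoromethyl group. C1-C6 forms, B2-O9 forms and C4-B2 breaks. C3-C4 rises to a double bond, C1-C3 drops to a single bond, and O9-C6 drops to a single bond. The reacting atoms make a ring of six atoms at the transition state, and that ring is a boat.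

Now the forecaster's line, kept short. From the structures one would expect the difluoromethyl group on C6 to make the carbonyl carbon a better electrophile, and that should lower the barrier. The forecaster reasoned that the two methoxy groups would donate into the empty orbital of boron and temper its Lewis acidity. The activation should then stay moderate. The forecaster argued that the boat would eclipse the allyl fragment and the carbonyl. It reasoned that this would push the barrier up. For the geometry, the forecaster reasoned that an activated carbonyl and a tempered boron would give a balanced transition state. C1-C6 should still be long and only partly formed. C4-B2 should be stretched noticeably but not greatly. The forecaster concluded that the transition state would be central.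

Now the calculation. The optimised saddle point has a single imaginary frequency of 217i cm-1, and the path runs in one stage.

Start with the forming carbon-carbon bond. Along the path it reaches C1-C6 at 1.54 Å at the product end of the path, and the saddle point has C1-C6 at 2.40 Å at the transition state. The forecast of 2.25 Å for C1-C6 is 0.15 Å shorter than the calculated value and counts as a hit.

Next the breaking bond, with C4-B2 at 1.59 Å at the reactant end of the path and then C4-B2 at 1.70 Å at the transition state. The forecast of 1.75 Å for C4-B2 is 0.05 Å longer than the calculated value and counts as a hit.

On to the energy. Energies are given in electronic energy at ωB97M-V/def2-TZVP//B3LYP-D3(BJ)/def2-SVP in the gas phase, unless something else is named, and a barrier is counted from the separated molecules. In the calculation, with the saddle point and the minima on both sides kept as optimised at B3LYP-D3(BJ)/def2-SVP, the barrier in electronic energy above the separated molecules in the gas phase comes to 2.3 kcal/mol at B3LYP-D3(BJ)/def2-SVP, 3.4 kcal/mol at B3LYP-D3(BJ)/6-31G(d), 9.8 kcal/mol at B3LYP-D3(BJ)/def2-TZVP, 6.0 kcal/mol at ωB97X-D/def2-SVP and 9.0 kcal/mol at ωB97M-V/def2-TZVP. As to the height, the blind forecast of 15.0 kcal/mol for the barrier in electronic energy above the separated molecules at ωB97M-V/def2-TZVP//B3LYP-D3(BJ)/def2-SVP in the gas phase lies 6.0 kcal/mol over the calculated value.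

The whole step comes with a -51.7 kcal/mol reaction energy in electronic energy between the separate, relaxed molecules of the two sides at ωB97M-V/def2-TZVP//B3LYP-D3(BJ)/def2-SVP in the gas phase.

Now the two partners at the saddle point. The 26.3 kcal/mol of electronic energy to distort partner A, the 6.8 kcal/mol of electronic energy to distort partner B and the electronic interaction energy of -30.8 kcal/mol between them add up to the barrier of 2.3 kcal/mol in electronic energy above the separated molecules at B3LYP-D3(BJ)/def2-SVP in the gas phase. Turning to the frontier orbitals, the gap from the HOMO of partner B to the LUMO of partner A at B3LYP-D3(BJ)/def2-SVP, 8.1 eV, is larger than the gap from the HOMO of partner A to the LUMO of partner B at B3LYP-D3(BJ)/def2-SVP, 4.8 eV.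

Last question, the bonds themselves. For this part, bond orders are Wiberg bond orders in the IAO basis and charges are IAO charges, at B3LYP-D3(BJ)/def2-SVP. The optimised structure has C1-C6 with a bond order of 0.22 at the transition state, B2-O9 with a bond order of 0.54 and C4-B2 with a bond order of 0.76. The carbon framework and the carbonyl come in with C3-C4 with a bond order of 1.15, C1-C3 with a bond order of 1.66 and O9-C6 with a bond order of 1.53.

Now the same three forming and breaking bonds as progress. C1-C6 stands at 22% of its change in bond order; B2-O9 stands at 49% of its change in bond order; C4-B2 stands at 19% of its change in bond order. The three forming and breaking bonds have made 30% of their change in bond order on average, with a synchronicity of 0.68 at the transition state. Along the path B2-O9 changes before C4-B2. On the look of the saddle point, the blind forecast that the transition state would be central does not hold: this is an early transition state.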